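`C/[N:6]=[CH:5]/[CH:7]=[C:8](/C)[CH3:4]>>C[NH:6]/[CH:5]=[CH:7]\[C:8](C)=[CH2:4]`

`C/[C:8]([CH3:4])=[CH:7]/[CH:5]=[N:6]/C1CC1>>C[C:8](=[CH2:4])/[CH:7]=[CH:5]\[NH:6]C1CC1`

Each of the two reactions drawn here, read from left to right, is a [1,5] sigmatropic shift of hydrogen from a methyl group, cis to the imine carbon and facing the lone pair of nitrogen, to the nitrogen of a 1-azadiene, giving a dienamine.

The single change between the two reactions is the group on N6: a methyl group in the methyl member, a cyclopropyl group in the cyclopropyl member. That cyclopropyl group is a ring of three carbons, attached through one ring carbon. N6 is a reacting atom, so the changed group sits directly on an atom that gains a bond. Everything else is the same in both starting imines: N6 is double-bonded to C5, C5 is joined to C7, and C7 is double-bonded to C8, which carries two methyl groups. One of these is C4, the carbon holding H4. In both members, the H4-N6 bond forms and the H4-C4 bond breaks. C5-N6 drops to a single bond, C8-C7 drops to a single bond, C7-C5 rises to a double bond, and C4-C8 rises to a double bond. Each product has an amine nitrogen bearing H4, with a methylene end at C4.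

Every barrier below is an electronic energy in the gas phase; two barriers that lie 1.0 kcal/mol or less apart count as too close to call; both levels are asked on one set of geometries, optimised at B3LYP-D3(BJ)/def2-SVP; a barrier means, for both members, the height above the reactant at its lowest located minimum.

The barriers at B3LYP-D3(BJ)/def2-SVP are 26.0 kcal/mol for the methyl member and 28.6 kcal/mol for the cyclopropyl member, a gap of 2.6 kcal/mol with the methyl member as the lower.

At ωB97M-V/def2-TZVP one finds a barrier of 29.2 kcal/mol for the methyl member and of 32.4 kcal/mol for the cyclopropyl member: the methyl member has the lower one, by 3.2 kcal/mol.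

The methyl member's barrier moves by +3.2 kcal/mol from B3LYP-D3(BJ)/def2-SVP to ωB97M-V/def2-TZVP, the cyclopropyl member's by +3.8 kcal/mol; the cyclopropyl member's barrier less the methyl member's makes a gap of +2.6 kcal/mol before the change and of +3.2 kcal/mol after, a move of 0.6 kcal/mol.

For the 59 pairs counted in this class, which 47 reactions make up, barriers move by 3.9 kcal/mol in the median, gaps by 0.3 kcal/mol, each taken without its sign; in eight of ten pairs the gap moves by 0.8 kcal/mol at most; 44 of the pairs have a gap that is called at B3LYP-D3(BJ)/def2-SVP: at ωB97M-V/def2-TZVP the order is kept in 39 of these, turned round in none and too close to call in 5; this pair is among those counted.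

If a further pair of this class is in question, the gap at ωB97M-V/def2-TZVP is estimated as the gap at B3LYP-D3(BJ)/def2-SVP, plus or minus 0.8 kcal/mol in eight cases of ten; against a gap's 0.3 kcal/mol, a barrier's own median move is 3.9 kcal/mol: twice as much or more; these numbers leave aside how near either level comes to the truth.

With 0.6 kcal/mol, the move of this pair's gap lies within the 0.8 kcal/mol that eight of ten keep; and the order stands: the lower barrier is the methyl member's at B3LYP-D3(BJ)/def2-SVP and at ωB97M-V/def2-TZVP.

How often such an estimate holds was counted on some computed cases of the class; for further cases it may hold less often.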